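The bonds to be made and broken in `CS[C:9](=[S:7])[O:8][C@@:3]1(C(=O)N(C)C)CC[CH2:4]1>>CS[C:9]([SH:7])=[O:8].CN(C)C(=O)[C:3]1=[CH:4]CC1` are three: H4-S7 forms, H4-C4 breaks and C3-O8 breaks. In the drawing, C4-C3 rises to a double bond, O8-C9 rises to a double bond and C9-S7 drops to a single bond.

As drawn, from left to right, this step is a Chugaev elimination.

What do the structures hold? C3 and C4 are neighbours in a four-membered carbon ring. C3 carries the dimethylamide group and O8, and C4 carries H4. O8 is bonded to C9, which also holds S7 and a methylthio group. S7 takes H4 from C4, O8 leaves C3, and one molecule becomes two: `CSC(=O)S` and `CN(C)C(=O)C1=CCC1`.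

Where was the saddle point found? The saddle point and the minima on both sides were optimised at B3LYP-D3(BJ)/def2-SVP in the gas phase. At the saddle point, H4, S7, C9, O8, C3 and C4 form a ring of six atoms. Its shape is s-trans: the oxygen of the carbonyl group on C3 stands on the side of its bond to C3 away from the forming double bond C4-C3. Every other level here is a single point on those geometries.

How high is the barrier at the geometry's own level, what does each other level give, and how far does each lie from the first?

Unless the sentence names something else, read every energy as electronic energy at B3LYP-D3(BJ)/def2-SVP in the gas phase and every barrier as measured from the reactant at its lowest located minimum. The step has a barrier of 30.7 kcal/mol in electronic energy above the reactant at its lowest located minimum at B3LYP-D3(BJ)/def2-SVP in the gas phase. Beside it stands a reaction energy that comes to 17.0 kcal/mol in electronic energy between the separate, relaxed molecules of the two sides at B3LYP-D3(BJ)/def2-SVP in the gas phase.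

What does M06-2X/6-31G(d) give? The saddle point stands at a barrier of 41.7 kcal/mol in electronic energy above the reactant at its lowest located minimum at M06-2X/6-31G(d)//B3LYP-D3(BJ)/def2-SVP in the gas phase. The two sides come with a reaction energy that comes to 23.1 kcal/mol in electronic energy between the separate, relaxed molecules of the two sides at M06-2X/6-31G(d)//B3LYP-D3(BJ)/def2-SVP in the gas phase. With B3LYP-D3(BJ)/def2-SVP as the reference, M06-2X/6-31G(d)//B3LYP-D3(BJ)/def2-SVP gives a barrier, counted from the reactant at its lowest located minimum, that is 11.0 kcal/mol higher, in electronic energy in the gas phase.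

What does ωB97X-D/6-311+G(d,p) give? Here the step has a barrier of 33.7 kcal/mol in electronic energy above the reactant at its lowest located minimum at ωB97X-D/6-311+G(d,p)//B3LYP-D3(BJ)/def2-SVP in the gas phase. The two sides come with a reaction energy that comes to 12.6 kcal/mol in electronic energy between the separate, relaxed molecules of the two sides at ωB97X-D/6-311+G(d,p)//B3LYP-D3(BJ)/def2-SVP in the gas phase. With B3LYP-D3(BJ)/def2-SVP as the reference, ωB97X-D/6-311+G(d,p)//B3LYP-D3(BJ)/def2-SVP gives a barrier, counted from the reactant at its lowest located minimum, that is 3.0 kcal/mol higher, in electronic energy in the gas phase.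

And ωB97X-D/def2-TZVP, the last of the levels? The saddle point stands at a barrier of 35.0 kcal/mol in electronic energy above the reactant at its lowest located minimum at ωB97X-D/def2-TZVP//B3LYP-D3(BJ)/def2-SVP in the gas phase. The two sides come with a reaction energy that comes to 11.1 kcal/mol in electronic energy between the separate, relaxed molecules of the two sides at ωB97X-D/def2-TZVP//B3LYP-D3(BJ)/def2-SVP in the gas phase. With B3LYP-D3(BJ)/def2-SVP as the reference, ωB97X-D/def2-TZVP//B3LYP-D3(BJ)/def2-SVP gives a barrier, counted from the reactant at its lowest located minimum, that is 4.3 kcal/mol higher, in electronic energy in the gas phase.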